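`C#[C:8][CH:5](C)[NH:3][C:1](C)=O`

Look at what sits on the reacting atoms before anything else. C5 carries a methyl group, a hydrogen, the alkynyl group through C8, and N3. N3 carries one hydrogen and links C5 to C1. C1 is a carbonyl carbon that also bears a methyl group. C8 is the inner carbon of the triple bond, and the outer carbon carries a hydrogen.

Written out with its labels, the step is `C#[C:8][CH:5](C)[NH:3][C:1](C)=O>>[H]/[N:3]=[CH:5]/C.C#[C:8][C:1](C)=O`. Now read the changes off the drawing. C1-C8 forms, and two bonds break: C5-C8 and N3-C1. C5-N3 rises to a double bond. So the alkynyl group moves from C5 to C1, and one molecule becomes two. One product keeps N3 and C5 as an imine, and the other keeps C8 and C1 as an ynone. At the transition state, the reacting atoms C1, N3, C5 and C8 form a ring of four atoms.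

What would you expect from these structures alone? The forecaster reasoned that a four-centre array of this kind would be costly to reach. The forecaster argued that N3-C1 carries partial double-bond character from the nitrogen lone pair and that C5-C8 is short and strong. It reasoned that nothing would be stabilised by charge separation, and that the step would be endothermic with a barrier well above the reaction energy.

And the sequence of events? The forecaster reasoned that C1 would be the electrophilic site and that C8 would begin to bond to it before anything else. Only then should N3-C1 loosen, with C5-C8 breaking and the nitrogen lone pair pushing into C5-N3. The path should therefore run in two distinguishable stages, with C1-C8 formation leading and N3-C1 cleavage following. The forecaster concluded that the transition state would be late because the step would be endothermic and the new bond would by then be substantially made.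

Now follow the path from the reactant end to the product end. The level is B3LYP-D3(BJ)/def2-SVP in the gas phase and the energies are given in electronic energy, unless something else is named; a barrier is counted from the minimum at the reactant end of the path. Bond orders are Wiberg bond orders in the IAO basis.

Which distances do you watch? Take the gap between C8 and C1, the two atoms that have to meet, and the two bonds that have to go, C5-C8 and N3-C1. In the calculation, at 3% of the stretch of the path in which the bonds change the electronic energy at B3LYP-D3(BJ)/def2-SVP in the gas phase is 18.7 kcal/mol above the minimum at the reactant end of the path, with C1-C8 at 2.40 Å (bond order 0.02), C5-C8 at 1.48 Å (1.02), N3-C1 at 1.43 Å (1.02).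

Where does the transition state lie? The transition state lies at 56% of the stretch of the path in which the bonds change. The blind forecast that the transition state would be late does not hold: judged by how far the bond changes have come, the transition state is central. Now look at the same three bonds at that point of the path. At 56% of the stretch of the path in which the bonds change the electronic energy at B3LYP-D3(BJ)/def2-SVP in the gas phase is 85.0 kcal/mol above the minimum at the reactant end of the path, with C1-C8 at 1.78 Å (bond order 0.60), C5-C8 at 2.01 Å (0.37), N3-C1 at 1.68 Å (0.64). At 56% of that stretch the path is not yet at its end: the energy there lies 57.3 kcal/mol above the minimum at the product end of the path. The step has a 27.7 kcal/mol reaction energy in electronic energy between the minima at the two ends of the path at B3LYP-D3(BJ)/def2-SVP in the gas phase.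

How high is the summit? The climb comes out as an 85.0 kcal/mol barrier in electronic energy above the minimum at the reactant end of the path at B3LYP-D3(BJ)/def2-SVP in the gas phase. Beside it stands an 87.3 kcal/mol barrier in electronic energy above the minimum at the reactant end of the path at ωB97M-V/def2-TZVP//B3LYP-D3(BJ)/def2-SVP in the gas phase. As to the height, the blind forecast of 60.0 kcal/mol for the barrier in electronic energy above the minimum at the reactant end of the path at B3LYP-D3(BJ)/def2-SVP in the gas phase came out 25.0 kcal/mol too low.

Do the bonds change together or one after the other? Along the path C5-C8 and C1-C8 change together. Next, follow each bond on its own along the stretch. C5-C8 reaches half of its change at 49% of the stretch of the path in which the bonds change; C1-C8 reaches half of its change at 52% of that stretch; N3-C1 reaches half of its change at 58% of that stretch. Now compare the two bonds that break, at the summit. At the transition state, N3-C1 is less advanced than C5-C8. Turning to the sequence, the blind forecast that C1-C8 would change before N3-C1 along the path has the numbers leaning in its favour: they put C1-C8 ahead, though not by enough on every measure for a firm call. The forecast that the path would run in two stages does not hold: the path runs in one stage.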